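B: How close do the two ends of this chain stand at the transition state?

A: Start from the drawing: `C/[CH:4]=[CH:7]/[CH-:6][N+:2]#[C:9]c1cccc(Cl)c1>>C[C@@H:4]1[CH:7]=[CH:6][N:2]=[C:9]1c1cccc(Cl)c1`. As drawn, from left to right, this step is a 1,5-electrocyclisation of a C-vinyl nitrile ylide.

B: Which bonds have to change?

A: C9-C4 forms, so a ring closes. C7-C4 drops to a single bond, N2-C9 drops from a triple to a double bond and C6-C7 rises to a double bond. The product has a five-membered ring. C4 carries the methyl group, and C9 carries the chlorophenyl group.

B: What charge do the two ends carry as the path opens, and what becomes of it at the transition state?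

A: By bond order is meant the Wiberg bond order in the IAO basis, by charge the IAO charge, at B3LYP-D3(BJ)/def2-SVP. The path opens with C9 with a charge of -0.06 e at the reactant end of the path and C4 with a charge of -0.13 e. Then comes C9 with a charge of 0.01 e at the transition state, beside C4 with a charge of -0.14 e.

B: Now the distance I asked about.

A: The optimised structure has C9-C4 at 2.44 Å and a C9-C4 bond order of 0.31. C9-C4 has covered 25% of the way to its product bond order. Inside the chain the calculation has a C7-C4 bond order of 1.54 and a C6-C7 bond order of 1.34.

B: And C6-N2, drawn single on both sides?

A: That bond stands with a C6-N2 bond order of 1.41.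

B: Where does this place the transition state between the two ends of the path?

A: The transition state is early, and along the path the bonds change in one stage.

B: How high is the climb?

A: Unless something else is named, an energy here is a free energy (low modes after Grimme, 1 M) at ωB97M-V/def2-TZVP on geometries from B3LYP-D3(BJ)/def2-SVP in the gas phase and a barrier is counted from the reactant at its lowest located minimum. The calculation gives a barrier that comes to 10.2 kcal/mol in free energy (low modes after Grimme, 1 M) above the reactant at its lowest located minimum at ωB97M-V/def2-TZVP//B3LYP-D3(BJ)/def2-SVP in the gas phase.

B: Does that number hang on the functional?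

A: Level after level on the same structures (the saddle point and the minima on both sides, from B3LYP-D3(BJ)/def2-SVP), the barrier in free energy (low modes after Grimme, 1 M) above the reactant at its lowest located minimum in the gas phase reads 12.9 kcal/mol at B3LYP-D3(BJ)/def2-SVP, 12.3 kcal/mol at B3LYP-D3(BJ)/def2-TZVP, 13.4 kcal/mol at M06-2X/def2-TZVP, 11.5 kcal/mol at ωB97X-D/6-311+G(d,p) and 10.2 kcal/mol at ωB97M-V/def2-TZVP.

B: And where does the step end?

A: The step closes, in the calculation, with a reaction energy that comes to -44.7 kcal/mol in free energy (low modes after Grimme, 1 M) between the reactant and the product, each at its lowest located minimum at ωB97M-V/def2-TZVP//B3LYP-D3(BJ)/def2-SVP in the gas phase.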